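For the step `c1(cc[c:8](c(N)c1)[O-:3])C(Oc1ccc(cc1)C=C)=O.[CH3:4][Cl:9]>>[CH3:4][O:3][c:8]1c(cc(C(Oc2ccc(C=C)cc2)=O)cc1)N.[Cl-:9]`, what is the barrier, and how long are O3-C4 and C4-Cl9 in the transition state?

The forecaster could see the structures and the bonds that change; it could see no number of the calculation. In kind, the step is a displacement of halide from an alkyl halide by an aryloxide. In the drawn reactants O3 bears the formal negative charge and is bonded to the ring carbon C8, and an amino group stands on the neighbouring ring carbon. An ester group links this ring to a second ring with a vinyl group. C4 is the methyl carbon, bonded to Cl9. Between the two sides O3-C4 forms and C4-Cl9 breaks, so the product carries a methoxy group on C8 and Cl9 appears as chloride.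

The forecaster pictured O3 attacking C4 opposite Cl9. It reasoned that the methyl carbon would offer little obstruction. The forecaster reasoned that the charged substrate would hold the chloromethane in an attractive well, which would add to the climb. The forecaster thought the ring and the para ester group would spread the charge on O3, and it judged that oxygen a fairly weak nucleophile. The forecaster expected the amino group to steady O3 in the reactant, and that contact should be partly given up at the transition state. Its electron donation would offer a weak opposing push. The forecaster judged that the distant vinylphenyl portion would matter little. The forecaster concluded that the barrier would exceed that of plain phenoxide. The forecaster expected a poorer nucleophile and a moderately exothermic step to give a stretched C4-Cl9 and a long O3-C4 in the transition structure.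

Both energies and geometries rest on a neural network potential, OrbMol v2. The measure is gas-phase electronic energy, from the two partners' complex, if nothing else is said.

The calculation yields a barrier that comes to 17.0 kcal/mol. The blind guess of 19.0 kcal/mol for the barrier turned out 2.0 kcal/mol too high. The path was traced from a single initial conformer.

Now the bonds around the reacting carbon. Wiberg bond orders and charges stem from GFN2-xTB. The optimised structure has O3-C4 with a bond order of 0.39 at the transition state, C4-Cl9 with a bond order of 0.50 and C8-O3 with a bond order of 1.33. The geometry around C4 has an angle O3-C4-Cl9 of 177° in the transition state.

The carbon-chlorine bond appears as C4-Cl9 at 1.81 Å at the start of the path and as C4-Cl9 at 2.24 Å at the saddle. The guess of 2.15 Å for C4-Cl9 came out 0.09 Å too short.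

For the new carbon-oxygen bond, the structures give an O3-C4 length of 1.43 Å in the path's last minimum and O3-C4 at 1.98 Å in the transition state. The forecast of 1.95 Å for O3-C4 ended up 0.03 Å too short. The potential aims to copy ωB97M-V in def2-TZVPD.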